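The reaction as drawn, `C/[N:3]=[N+:8](\C)[N-:9]C.C1[CH:6]=[CH:4]1>>C[N:3]1[N:8](C)[N:9](C)[C@H:4]2C[C@@H:6]12`, puts a methyl group on each of the three nitrogens N3, N8 and N9, and one hydrogen on each of the alkene carbons C4 and C6, which a methylene group bridges in a three-membered ring. The step drawn here, read from left to right, is a 1,3-dipolar cycloaddition of an azimine to an alkene. On the left stand two molecules: the open chain of the azimine `C/[N:3]=[N+:8](\C)[N-:9]C`, with N3 double-bonded to N8, a formal positive charge on N8 and a formal negative charge on N9, and the cyclopropene `[CH:4]1=[CH:6]C1`, with C6 and C4 joined by a double bond. On the right stands one molecule, `C[N:3]1[C@@H:6]2C[C@@H:4]2[N:9](C)[N:8]1C`, a five-membered ring of N3, N8, N9, C4 and C6 that shares C6-C4 with the three-membered ring, and it carries no formal charges. The new bonds are N3-C6 and N9-C4. No bond breaks as drawn: N3-N8 drops to a single bond, and C6-C4 drops to a single bond. A reaction energy is the difference between the separate, relaxed molecules of the two sides; the energies are electronic, in the gas phase; the geometries come from B3LYP-D3(BJ)/def2-SVP and stay the same at both levels. At B3LYP-D3(BJ)/def2-SVP this step's reaction energy is -56.5 kcal/mol; at ωB97M-V/def2-TZVP it is -58.9 kcal/mol; that is a shift of -2.4 kcal/mol. In this class, with 232 steps counted, the same change of level shifts the reaction energy by -1.5 kcal/mol in the median, by -2.9 kcal/mol to -0.2 kcal/mol in eight of ten; among those counted, this step lies inside that span. For a further step of this class, take 1.5 kcal/mol off the value at B3LYP-D3(BJ)/def2-SVP, and the result estimates its reaction energy at ωB97M-V/def2-TZVP, give or take 1.4 kcal/mol (how far the span above reaches from its median); what the margin covers is the shift's spread among the counted steps, not the error of either level. Worked on this step, -56.5 kcal/mol less 1.5 kcal/mol makes -58.0 kcal/mol, where ωB97M-V/def2-TZVP gives -58.9 kcal/mol, a gap of 0.9 kcal/mol, inside the margin.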